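`[CH:9]#[N+:3][S-:1].C[C:4](C)=[CH:2]c1cccnc1`

What barrier does this step have in each of two calculations on one set of geometries, where does it stand among the steps of its class, and what is to be allowed for on a next step of that class?

Two methyl groups sit on C4, and a hydrogen and a pyridine ring sit on C2, in the reaction as drawn: `[CH:9]#[N+:3][S-:1].C[C:4](C)=[CH:2]c1cccnc1>>C[C:4]1(C)[S:1][N:3]=[CH:9][C@@H:2]1c1cccnc1`. The step drawn here, read from left to right, is a 1,3-dipolar cycloaddition of a nitrile sulfide to an alkene.

The other partner is a chain of three heavy atoms. C9 carries one hydrogen and is triple-bonded to N3, and N3 is singly bonded to S1. N3 bears the formal positive charge and S1 the formal negative charge. In the alkene, the double bond joins C2 and C4, and C4 carries no hydrogen. The pyridine ring has six members, one of them a nitrogen, and it is joined to C2 through a ring carbon one carbon away from that nitrogen.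

Between the two molecules, C9-C2 forms and S1-C4 forms. The pairing as drawn puts the carbon end of the chain on the alkene carbon with the pyridine ring, and the sulfur end on the alkene carbon with the two methyl groups. Within the partners, C9-N3 drops to a double bond and C2-C4 drops to a single bond.

The product is a five-membered ring of one sulfur, one nitrogen and three carbons, and it carries no formal charge. C2, with its hydrogen and pyridine ring, is now a stereocentre, drawn with one configuration.

The geometries come from B3LYP-D3(BJ)/def2-SVP; the barriers, electronic energies in the gas phase, count from the separated molecules. The barrier of this step: 14.7 kcal/mol at B3LYP/def2-SVP; 5.2 kcal/mol at B3LYP-D3(BJ)/def2-SVP; the move, -9.5 kcal/mol. Eight of ten of the 453 steps of its class computed alike show a move between -11.5 kcal/mol and -7.5 kcal/mol, with a median of -9.6 kcal/mol: this step lies inside that span. In eight of ten or more of these steps the class's median, added to the barrier at B3LYP/def2-SVP, gave the barrier at B3LYP-D3(BJ)/def2-SVP to within 2.1 kcal/mol: on a next step of the class computed alike allow for that much. For this step too the sum came within the allowance: 5.1 kcal/mol, 0.1 kcal/mol from its barrier at B3LYP-D3(BJ)/def2-SVP.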